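Which groups sit on or next to the reacting atoms in `C[CH2:7][CH2:5][S@@:8](C)=[O:1]>>C[CH:7]=[CH2:5].C[S:8][OH:1]`? The reactant `C[CH2:7][CH2:5][S@@:8](C)=[O:1]` has a methyl group and O1 on the sulfur S8, and its propyl chain is bound to S8 through C5. C5 and C7 are both methylene carbons, and C7, the next carbon along the chain, carries H7 and the terminal methyl group.

As drawn, from left to right, this step is a sulfoxide syn elimination.

What stands on the product side? `[CH2:5]=[CH:7]C` is propene, with C7 and C5 as its two double-bonded carbons. `C[S:8][OH:1]` is methanesulfenic acid, which holds S8, O1 and H7.

Which bonds are gone? Two bonds break: H7-C7 and C5-S8.

Which bonds are new? One bond forms: H7-O1 joins the hydrogen to the oxygen. C7-C5 rises to a double bond.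

What else differs in the drawing? The sulfur-oxygen bond is drawn double in the reactant and single in the acid. S8 is drawn as a stereocentre in the reactant and as none in the acid.

Throughout this class one molecule becomes two; energies, geometries and harmonic frequencies alike come from B3LYP-D3(BJ)/def2-SVP, gas phase; both reaction energies are differences between the separate, relaxed molecules of the two sides, product side less reactant side.

This step's reaction energy is 11.2 kcal/mol in electronic energy and 8.1 kcal/mol with zero-point energy: a correction of -3.1 kcal/mol.

The correction is a change in zero-point energy, the energy that every vibration keeps even at absolute zero: where one molecule splits, some of its vibrations turn into translation and rotation of the two parts, which takes from the product side's zero-point energy.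

Taking every class together, over 8,144 computed steps in which one molecule becomes two, none larger than 24 non-hydrogen atoms, the median of the corrections is -3.8 kcal/mol and four in five fall between -5.0 kcal/mol and -2.4 kcal/mol; without a class to go by, the estimate is the electronic reaction energy less 3.8 kcal/mol, give or take 1.4 kcal/mol.

Among 93 counted steps of this class the median correction is -2.9 kcal/mol; -3.2 kcal/mol to -2.5 kcal/mol holds four in five; the step told here stands inside that range.

For a further step of the class: take 2.9 kcal/mol off its electronic reaction energy to obtain the one with zero-point energy; margin 0.4 kcal/mol, that range's farthest reach from its median; such a margin covers the correction alone and says nothing of how accurate either reaction energy is.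

For this step the count of molecules alone leads to 7.4 kcal/mol, the calculation to 8.1 kcal/mol: a gap of 0.7 kcal/mol, inside the count's margin of 1.4 kcal/mol.

By the class's median, 11.2 kcal/mol less 2.9 kcal/mol, the estimate for this step is 8.3 kcal/mol: a gap of 0.2 kcal/mol to the computed 8.1 kcal/mol, inside the class's margin of 0.4 kcal/mol; the nearer estimate is the class's.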